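Look at the two molecules before you think about any energy. The first is `CC(=O)[C:5]#[N+:1][O-:2]`. Its carbon C5 carries an acetyl group and is joined to N1, which bears a formal positive charge; O2, at the end of the chain, bears the negative one. The second is `CCO[C:8]#[CH:9]`, an alkyne. What sits on its two carbons? C8 carries an ethoxy group, and C9 carries a hydrogen atom.

Now read the product, `CCO[c:8]1[o:2][n:1][c:5](C(C)=O)[cH:9]1`. Which bonds are new? C5-C9 forms and O2-C8 forms, and that closes a ring of five atoms: O2, N1, C5, C9 and C8. The ethoxy group ends up on the carbon next to the ring oxygen, and the acetyl group stays on C5, next to the ring nitrogen. At the saddle point the reacting atoms likewise form a ring of five atoms.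

The saddle point and the minima on both sides were optimised at B3LYP-D3(BJ)/def2-SVP; each other level is a single point on those geometries. How high is the barrier, and how does the number differ from one level to another? A convention comes before any number: energies are given in electronic energy at B3LYP-D3(BJ)/def2-SVP in the gas phase, unless something else is named, and a barrier is counted from the separated molecules.

Take the shifts one level at a time, starting with the level that keeps the same functional name. Set against B3LYP-D3(BJ)/def2-SVP, B3LYP/6-31G(d)//B3LYP-D3(BJ)/def2-SVP raises the barrier, counted from the separated molecules, by 3.3 kcal/mol, both in electronic energy in the gas phase (this shift includes the effect of dropping the dispersion correction). What about the second level with that basis set? Set against B3LYP-D3(BJ)/def2-SVP, M06-2X/6-31G(d)//B3LYP-D3(BJ)/def2-SVP raises the barrier, counted from the separated molecules, by 4.8 kcal/mol, both in electronic energy in the gas phase. That leaves the level that shares the basis set of the geometry's own. Set against B3LYP-D3(BJ)/def2-SVP, PBE0-D3(BJ)/def2-SVP//B3LYP-D3(BJ)/def2-SVP moves the barrier, counted from the separated molecules, by 0.5 kcal/mol, which counts as about the same, both in electronic energy in the gas phase.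

Now you can set the barriers themselves side by side: with the saddle point and the minima on both sides kept as optimised at B3LYP-D3(BJ)/def2-SVP, the barrier in electronic energy above the separated molecules in the gas phase comes to 0.6 kcal/mol at B3LYP-D3(BJ)/def2-SVP, 3.9 kcal/mol at B3LYP/6-31G(d), 5.4 kcal/mol at M06-2X/6-31G(d) and 1.0 kcal/mol at PBE0-D3(BJ)/def2-SVP.

And the energy of the whole step? For the geometry's own level the calculation returns a -93.2 kcal/mol reaction energy in electronic energy between the separate, relaxed molecules of the two sides at B3LYP-D3(BJ)/def2-SVP in the gas phase. Next in the same order stands a -92.9 kcal/mol reaction energy in electronic energy between the separate, relaxed molecules of the two sides at B3LYP/6-31G(d)//B3LYP-D3(BJ)/def2-SVP in the gas phase. The third level yields a -102.2 kcal/mol reaction energy in electronic energy between the separate, relaxed molecules of the two sides at M06-2X/6-31G(d)//B3LYP-D3(BJ)/def2-SVP in the gas phase. The fourth level has a -101.1 kcal/mol reaction energy in electronic energy between the separate, relaxed molecules of the two sides at PBE0-D3(BJ)/def2-SVP//B3LYP-D3(BJ)/def2-SVP in the gas phase. Outside that comparison, ωB97M-V/def2-TZVP, which benchmarks usually find more accurate, gives this step a reaction energy of -98.2 kcal/mol on the same geometries.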